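Start with the bonds to be made and broken in `C[C@@H:1]1[C:2](Cl)=[CH:7][CH2:9][S:8]1(=O)=O>>C/[CH:1]=[C:2](/Cl)[CH:7]=[CH2:9].O=[S:8]=O`. C1-S8 and C9-S8 break, and both belong to the same atom, S8. No bond forms between atoms that were apart in the ring. Three carbon-carbon bonds change their order: C1-C2 rises to a double bond, C7-C9 rises to a double bond, and C2-C7 drops to a single bond.

The step drawn here, read from left to right, is a cheletropic loss of sulfur dioxide from a 3-sulfolene to a diene.

Now the drawn structures, atom by atom. The reactant `C[C@@H:1]1[C:2](Cl)=[CH:7][CH2:9][S:8]1(=O)=O` is a five-membered ring. Walking round it from sulfur, S8 joins C1, C1 joins C2, C2 joins C7, C7 joins C9, and C9 is joined back to S8. The double bond of the ring lies between C2 and C7. C1 carries a methyl group and one hydrogen and is the stereocentre of the ring. C2 carries the chlorine, C7 one hydrogen and C9 two. S8 carries two oxygens, doubly bonded as drawn.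

On the right-hand side stand two molecules. The open chain `[CH2:9]=[CH:7]/[C:2](Cl)=[CH:1]\C` is the diene, with the chlorine still on C2 and the methyl group still on C1. The other molecule is `O=[S:8]=O`, which takes S8 and its two oxygens away. Count what S8 holds on each side: on the left C1, C9 and two oxygens, on the right the two oxygens alone. The chlorine stands on a carbon that is doubly bonded on both sides, to C7 on the left and to C1 on the right. The stereocentre at C1 is gone on the right, where C1 is part of a double bond.

What is open is easy to list. How high is the climb from this ring to the two molecules? Where along the path does the transition state lie? Do C1-S8 and C9-S8 break in one go, or one after the other? And what does the whole step cost, seen from the minima at the two ends?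

For the energies, the level is B3LYP-D3(BJ)/def2-SVP in the gas phase and the energies are given in electronic energy, unless something else is named; a barrier is counted from the minimum at the reactant end of the path. For the bonds, the charges are IAO charges and the bond orders are of Wiberg's kind, in the IAO basis.

Look at the two bonds to S8 close to the crest of the path. 51% into the stretch of the path in which the bonds change, the electronic energy at B3LYP-D3(BJ)/def2-SVP in the gas phase stands at 23.4 kcal/mol above the minimum at the reactant end of the path; C1-S8 is 2.23 Å long (bond order 0.39), C9-S8 is 2.45 Å long (0.29).

Now the question of where the crest stands on the path. The transition state comes at 52% of the stretch of the path in which the bonds change. Judged by how far the bond changes have come, the transition state is central.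

And how do the two bonds to sulfur go? Along the path the bonds change in one stage. Bond by bond, C1-S8 reaches half of its change at 52% of the stretch of the path in which the bonds change, and C9-S8 reaches half of its change at 42% of that stretch.

How high is the crest? The climb comes out as a 23.4 kcal/mol barrier in electronic energy above the minimum at the reactant end of the path at B3LYP-D3(BJ)/def2-SVP in the gas phase; beside it stands a 38.3 kcal/mol barrier in electronic energy above the minimum at the reactant end of the path at ωB97M-V/def2-TZVP//B3LYP-D3(BJ)/def2-SVP in the gas phase.

Past the crest, keep watching the same two bonds to S8. 98% into the stretch of the path in which the bonds change, the electronic energy at B3LYP-D3(BJ)/def2-SVP in the gas phase stands at 12.2 kcal/mol above the minimum at the reactant end of the path; C1-S8 is 2.75 Å long (bond order 0.08), C9-S8 is 2.90 Å long (0.04). The point at 98% of that stretch is not the path's end: its energy stands 11.1 kcal/mol above the minimum at the product end of the path. The calculation gives a reaction energy of 1.1 kcal/mol in electronic energy between the minima at the two ends of the path at B3LYP-D3(BJ)/def2-SVP in the gas phase. For steps of this kind the more reliable ωB97M-V/def2-TZVP puts the reaction energy about 13 kcal/mol higher than B3LYP-D3(BJ)/def2-SVP does, which would make it about +14 kcal/mol for this step.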